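Two bonds have to form and two have to break in `[BH3-:1][NH3+:9].c1cc(C[CH:6]=[O:5])co1>>[BH2:1][NH2:9].c1cc(C[CH2:6][OH:5])co1`: H9-O5 and H1-C6 form, H9-N9 and B1-H1 break. Read the left side with me. In `[BH3-:1][NH3+:9]` boron B1 is joined to nitrogen N9; B1 carries three hydrogens, H1 among them, and N9 carries three, H9 among them. As drawn, B1 bears a formal minus charge and N9 a formal plus charge. What about the other reactant? You have `[O:5]=[CH:6]Cc1ccoc1`, an aldehyde: C6 carries a double bond to O5 and one hydrogen, and a methylene group links C6 to a furan ring. That ring has five atoms, four carbons and one oxygen, and one ring carbon stands between the oxygen and the carbon that carries the methylene group. Does the ring change? Its bonds are drawn alike on both sides of the arrow, and so is the methylene link.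

Where does each hydrogen go? H1 leaves B1 and ends on C6, and H9 leaves N9 and ends on O5. What becomes of the double bond? C6-O5 drops to a single bond. The right side shows `[OH:5][CH2:6]Cc1ccoc1`, an alcohol in which C6 carries the former H1 and O5 carries the former H9. And the boron partner? You get `[BH2:1][NH2:9]`, with B1 and N9 still joined, two hydrogens left on each, and the formal charges of the left side gone. Both molecules are altered in the same step, and that step has one saddle point, with the complex of the two partners on the reactant side. How high is that pass?

No structure was relaxed in a solvent: each number there rests on single points at the gas-phase geometries and is set against the gas phase; energies are electronic, at B3LYP-D3(BJ)/def2-SVP, the barrier counted from the complex of the two partners; 0.5 kcal/mol or less counts as about the same. The calculation gives this step a barrier of 9.5 kcal/mol in the gas phase. The conductor-like model raises the barrier by 4.3 kcal/mol in acetonitrile and raises it by 2.4 kcal/mol in toluene. SMD raises the barrier by 5.8 kcal/mol in acetonitrile and raises it by 2.7 kcal/mol in toluene. The two continuum models part most for acetonitrile: SMD gives a barrier 1.5 kcal/mol higher than the conductor-like model. The charges are IAO charges. The named atoms are B1, N9, H9 and H1 of the boron-nitrogen reactant and C6 and O5 of the aldehyde group: H9-O5 and H1-C6 form, H9-N9 and B1-H1 break, and C6-O5 drops to a single bond. The named atoms bear 0.12 e less charge, whatever its sign, at the transition state than at the reactant end of the path. In every 100 steps computed alike whose named atoms bear over 0.10 e less charge, signs aside, at the transition state, acetonitrile in the conductor-like model lowers the barrier in 30, raises it in 35 and leaves it about the same in 35: this step belongs to the 35 with the higher barrier; in SMD acetonitrile raises this step's barrier.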